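Student: Take `C[CH:5](C)[CH2:1][O:4][C:2](C(F)(F)F)=[O:3]>>C[C:5](C)=[CH2:1].FC(F)(F)[C:2](=[O:4])[OH:3]`: where on its path does the saddle point of this step lie, and how does that stand among steps of its kind?

Tutor: H5-O3 has to form, while H5-C5 and C1-O4 have to break. As drawn, from left to right, this step is an ester pyrolysis (syn elimination of an acid from a carboxylic or carbonic ester).

Let us read the structures slowly, atom by atom. The reactant is isobutyl trifluoroacetate, an ester. C5 bears two methyl groups, the hydrogen H5 and the methylene carbon C1. H5 is the only hydrogen on C5. C1 bears two hydrogens and is joined to O4, the oxygen of the ester linkage. O4 is joined to C2, and C2 carries the doubly bound oxygen O3 and a trifluoromethyl group. So O4 links the alkyl part, with C1 and C5, to the acyl part, with C2 and O3.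

Two products stand on the right. One is isobutene, in which a double bond joins C5 and C1. The two methyl groups stay on C5, and C1 is a methylene end that keeps its two hydrogens. The other is trifluoroacetic acid, in which the trifluoromethyl group stays on C2, O3 and O4 are both still joined to C2, and the former H5 now sits on O3.

Now go through it bond by bond. H5 leaves C5 and ends up on O3, so H5-C5 breaks and H5-O3 forms. C1-O4 breaks, and that is the cut that separates the two products. C5-C1 rises to a double bond. In the acyl part the two oxygens trade roles: O4-C2 rises to a double bond and C2-O3 drops to a single bond. So O3, the carbonyl oxygen of the ester, becomes the hydroxyl oxygen of the acid, and O4, the linking oxygen of the ester, becomes the carbonyl oxygen of the acid. That makes one bond that forms, two that break and three that change their order. The two methyl groups on C5 and the trifluoromethyl group on C2 stand next to the reacting atoms, and none of their own bonds is on this list. At the saddle point, the reacting atoms C5, H5, O3, C2, O4 and C1 form a ring of six atoms.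

How far a bond has come means the share that it has made of its change in Wiberg bond order between the path's two ends; energies are electronic, at B3LYP-D3(BJ)/def2-SVP, in the gas phase, counted from the minimum at the reactant end of the path. The barrier comes to 48.0 kcal/mol, the reaction energy to +9.7 kcal/mol. The saddle point in numbers: H5-O3 1.39 Å (bond order 0.30), H5-C5 1.26 Å (bond order 0.50) and C1-O4 2.08 Å (bond order 0.32). At the saddle point the three forming and breaking bonds have come 50% of their way on the mean; its class, 208 steps computed alike, has a median of 53%, with eight of ten from 50% to 55%: this step lies at the lower edge of that span, within a point of its end. Halved at the median of their reaction energies, +8.8 kcal/mol, these steps show a median of 52% at the saddle points of the less uphill half and of 53% in the other half: within a point of each other: in this class the two halves do not part; this step is of the more uphill half. Its class beside two others computed alike, in the order of their median reaction energies; each gives that median and the median of how far the bonds have come at the saddle points: a loss of carbon dioxide from a dioxazolone to an isocyanate (the Lossen type), 239 steps: -46.1 kcal/mol, 45%; a 1,3-dipolar cycloaddition of a nitrile oxide to an imine, 35 steps: -33.2 kcal/mol, 24%; this step's class, 208 steps: +8.8 kcal/mol, 53%. A next step of this step's class has 3 points to allow for around the class's median: eight of ten or more of its steps keep within that.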